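Start with the drawing: `CC/[C:4](C)=[S+:9]/[O-:7].C[C:2]#[C:5]Br>>CC[C@@:4]1(C)[S:9][O:7][C:2](C)=[C:5]1Br`. On the left, C4 carries an ethyl group and a methyl group, and it is double-bonded to S9, which carries O7. In the alkyne, C5 carries the bromine and C2 carries a methyl group.

As drawn, from left to right, this step is a 1,3-dipolar cycloaddition of a sulfine (a thiocarbonyl oxide) to an alkyne.

Which bonds must change? Two bonds form, C4-C5 and O7-C2, and the ring in the product holds five atoms: C4, S9, O7, C2 and C5. C4-S9 drops to a single bond, and C5-C2 drops to a double bond.

What would you expect from these structures alone? The forecaster reasoned that making a quaternary centre at C4 should push the barrier up. It expected little help from the alkyne, since bromine should polarize it only mildly and the methyl group should donate only weakly. It reasoned that bending the alkyne should cost energy as well. Against that, the forecaster thought the soft, sulfur-centred dipole should be a fairly reactive partner. For the whole step, the forecaster reasoned that two pi bonds should be traded for two new sigma bonds. It expected a strong release of energy because the alkyne pi bond should lie high in energy. It thought the moderate stabilization of the sulfine should trim that release somewhat.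

So how high is the climb? What follows is electronic energy at ωB97M-V/def2-TZVP on geometries from B3LYP-D3(BJ)/def2-SVP in the gas phase wherever nothing else is named, with each barrier counted from the separated molecules. The calculation arrives at a 22.2 kcal/mol barrier in electronic energy above the separated molecules at ωB97M-V/def2-TZVP//B3LYP-D3(BJ)/def2-SVP in the gas phase. The blind forecast of 24.0 kcal/mol for the barrier in electronic energy above the separated molecules at ωB97M-V/def2-TZVP//B3LYP-D3(BJ)/def2-SVP in the gas phase was 1.8 kcal/mol too high, which counts as a hit.

Is that the only number you can quote for this saddle point? Take the kinds of energy in turn. Going from electronic energy to electronic energy with zero-point energy at B3LYP-D3(BJ)/def2-SVP in the gas phase moves the barrier, counted from the separated molecules, by 1.0 kcal/mol, which counts as about the same. For the next kind, going from electronic energy to enthalpy at B3LYP-D3(BJ)/def2-SVP in the gas phase moves the barrier, counted from the separated molecules, by 0.3 kcal/mol, which counts as about the same.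

Now for free energy. The harmonic treatment gives a 35.7 kcal/mol barrier in free energy (harmonic, 1 atm) above the separated molecules at ωB97M-V/def2-TZVP//B3LYP-D3(BJ)/def2-SVP in the gas phase. With the low modes treated after Grimme, you get a 36.1 kcal/mol barrier in free energy (low modes after Grimme, 1 atm) above the separated molecules at ωB97M-V/def2-TZVP//B3LYP-D3(BJ)/def2-SVP in the gas phase.

What is a standard state? For a free energy of dissolved species, it is the fixed reference concentration at which each species is counted. On that footing, the harmonic treatment gives a 33.8 kcal/mol barrier in free energy (harmonic, 1 M) above the separated molecules at ωB97M-V/def2-TZVP//B3LYP-D3(BJ)/def2-SVP in the gas phase. The Grimme treatment gives a 34.2 kcal/mol barrier in free energy (low modes after Grimme, 1 M) above the separated molecules at ωB97M-V/def2-TZVP//B3LYP-D3(BJ)/def2-SVP in the gas phase.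

Where does the step lead? The path closes with a -50.5 kcal/mol reaction energy in electronic energy between the minima at the two ends of the path at ωB97M-V/def2-TZVP//B3LYP-D3(BJ)/def2-SVP in the gas phase. The geometry method returns a -57.5 kcal/mol reaction energy in electronic energy between the minima at the two ends of the path at B3LYP-D3(BJ)/def2-SVP in the gas phase. Finally comes a -55.9 kcal/mol reaction energy in electronic energy between the separate, relaxed molecules of the two sides at ωB97M-V/def2-TZVP//B3LYP-D3(BJ)/def2-SVP in the gas phase. The blind forecast of -38.0 kcal/mol for the reaction energy in electronic energy between the separate, relaxed molecules of the two sides at ωB97M-V/def2-TZVP//B3LYP-D3(BJ)/def2-SVP in the gas phase was 17.9 kcal/mol too high.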